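`CC(=O)N(C)[C@H]1C[C@@:2]2(C)[N:8]=[N:1][C@@H:5]1[N:7]=[N:3]2`

Notes to self: read the drawing before anything else. C2 carries a methyl group and is bonded to the ring methylene. C5 carries one hydrogen, and its ring neighbour, the carbon on the other side of that methylene, holds the acetylated methylamino group. Two nitrogen bridges join C2 and C5: N8 and N1 on one side, N3 and N7 on the other, each pair drawn with a double bond. The third link between them runs through the methylene and the amide-bearing carbon.

The whole step as drawn: `CC(=O)N(C)[C@H]1C[C@@:2]2(C)[N:8]=[N:1][C@@H:5]1[N:7]=[N:3]2>>CC(=O)N(C)[C@H]1C[C:2](C)=[N:8][N:1]=[CH:5]1.[N:7]#[N:3]`

As drawn, from left to right, this step is a retro-Diels-Alder loss of dinitrogen from the bicyclic adduct of an azine and an alkene.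

Two bonds break, C2-N3 and N7-C5, so N3 and N7 leave as the dinitrogen molecule `N#N`. What stays is the six-membered ring of `CC(=O)N(C)[C@@H]1[CH:5]=[N:1][N:8]=[C:2](C)C1`. In it C2-N8 and C5-N1 rise to double bonds, and N1-N8 drops to a single bond.

The forecaster reasoned that the bridge would depart in a concerted way through a single transition state, with no intermediate. The forecaster reasoned that the product side should lie so far below the reactant that the transition state would be reached early. The barrier should then be low. The forecaster argued that the methyl group on C2 would stabilise positive or radical character in the stretched bond. It reasoned that the amide group would help less at C5. C2-N3 should then lengthen ahead of N7-C5.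

The level is B3LYP-D3(BJ)/def2-SVP in the gas phase and the energies are given in electronic energy, unless something else is named; a barrier is counted from the minimum at the reactant end of the path. By bond order is meant the Wiberg bond order in the IAO basis.

The bonds to watch are C2-N3 and N7-C5. At 4% of the stretch of the path in which the bonds change the electronic energy at B3LYP-D3(BJ)/def2-SVP in the gas phase is 2.5 kcal/mol above the minimum at the reactant end of the path, with C2-N3 at 1.58 Å (bond order 0.86), N7-C5 at 1.54 Å (0.90).

Where does the transition state lie? The transition state lies at 29% of the stretch of the path in which the bonds change. On its placing, the blind forecast that the transition state would be early does not hold: judged by how far the bond changes have come at the transition state, 41% on average (under 40% early, over 60% late), the transition state is central; the per cent of the stretch says where it lies on the way, which is another measure.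

Do C2-N3 and N7-C5 change together or one after the other? The blind forecast that C2-N3 would change before N7-C5 along the path does not hold: along the path C2-N3 and N7-C5 change together. C2-N3 and N7-C5 are about equally far along at the transition state. Bond by bond, C2-N3 is half changed at 33% of the stretch of the path in which the bonds change, and N7-C5 is half changed at 36% of that stretch.

How high is the climb? The calculation gives a 12.1 kcal/mol barrier in electronic energy above the minimum at the reactant end of the path at ωB97M-V/def2-TZVP//B3LYP-D3(BJ)/def2-SVP in the gas phase. The path's own energies give a 9.3 kcal/mol barrier in electronic energy above the minimum at the reactant end of the path at B3LYP-D3(BJ)/def2-SVP in the gas phase. The blind forecast of 12.0 kcal/mol for the barrier in electronic energy above the minimum at the reactant end of the path at B3LYP-D3(BJ)/def2-SVP in the gas phase lies 2.7 kcal/mol over the calculated value.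

The blind forecast that the path would run in one stage holds: the path has a single stage.

Now to C2-N3 and N7-C5 again. At 98% of the stretch of the path in which the bonds change the electronic energy at B3LYP-D3(BJ)/def2-SVP in the gas phase is 19.7 kcal/mol below the minimum at the reactant end of the path, with C2-N3 at 2.47 Å (bond order 0.04), N7-C5 at 2.45 Å (0.06).

The point at 98% of that stretch is not the path's end: its energy stands 15.5 kcal/mol above the minimum at the product end of the path. The step shows a reaction energy of -35.2 kcal/mol in electronic energy between the minima at the two ends of the path at B3LYP-D3(BJ)/def2-SVP in the gas phase.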